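What does replacing the 3-chlorophenyl group of a terminal alkyne by the (methoxycarbonyl)methyl group do to the barrier and the transition state of its addition step?

The 3-chlorophenyl member runs as drawn: `CC(C)(c1cccc(Cl)c1)[C:8]#[CH:6].C[S:2][OH:4]>>CC(C)(c1cccc(Cl)c1)/[CH:8]=[CH:6]/[S@:2](C)=[O:4]`. The (methoxycarbonyl)methyl member starts from the alkyne `[CH:6]#[C:8]C(C)(C)CC(=O)OC` and meets the same partner, `C[S:2][OH:4]`. In both members, C6-S2 forms, C8-H4 forms and O4-H4 breaks. C8 is bonded to a carbon that carries two methyl groups and the varied group. That carbon forms and breaks no bond in the step. The change therefore stands on no reacting atom but on a neighbour of one. Two questions are open. Does a change at this distance reach the barrier? Does it reach the bonds that are changing at the transition state?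

The barrier comes first. What follows is electronic energy at ωB97M-V/def2-TZVP on geometries from B3LYP-D3(BJ)/def2-SVP in the gas phase, with each barrier counted from the separated molecules, wherever nothing else is named. Between the two members, from the 3-chlorophenyl member to the (methoxycarbonyl)methyl member the barrier in electronic energy above the separated molecules at ωB97M-V/def2-TZVP//B3LYP-D3(BJ)/def2-SVP in the gas phase goes down by 1.1 kcal/mol, from 14.7 kcal/mol to 13.6 kcal/mol.

Now the two transition states. By bond order is meant the Wiberg bond order in the IAO basis, by charge the IAO charge, at B3LYP-D3(BJ)/def2-SVP. The carbon that bears the varied group is attached to C8, and C8 receives H4 from O4. The pair to ask about is therefore O4-H4 and C8-H4. Which of these two bonds has come further in each member? At the transition state of the 3-chlorophenyl member, O4-H4 and C8-H4 are about equally far along, and O4-H4 and C8-H4 are about equally far along at the transition state of the (methoxycarbonyl)methyl member.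

The third bond, C6-S2, joins the sulfur to the terminal carbon of the alkyne. What remains is to compare the progress of all three bonds, the charges on the reacting atoms and the evenness of the change. In the calculation, the two members are about the same in the mean share of their change in bond order that the three forming and breaking bonds have made, the charge on C8, the charge on C6, the charge on S2, the charge on O4, the charge on H4 and the synchronicity, all at the transition state. How far along the path does the saddle point stand? The transition state is early in both members.

Where does the step end? The products are `C[S@](=O)/C=C/C(C)(C)c1cccc(Cl)c1` and `COC(=O)CC(C)(C)/C=C/[S@@](C)=O`, each with a new carbon-sulfur bond and a sulfur-oxygen group that has lost its hydrogen to the alkyne. For the energy of the whole step, the reaction energy in electronic energy between the separate, relaxed molecules of the two sides at ωB97M-V/def2-TZVP//B3LYP-D3(BJ)/def2-SVP in the gas phase for the 3-chlorophenyl member, -31.3 kcal/mol, and that for the (methoxycarbonyl)methyl member, -31.2 kcal/mol, are about the same.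

One comparison of the two barriers remains. The barrier in electronic energy above the separated molecules at B3LYP-D3(BJ)/def2-SVP in the gas phase for the (methoxycarbonyl)methyl member, 6.7 kcal/mol, is lower than that for the 3-chlorophenyl member, 8.5 kcal/mol.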